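`C[CH2:2][C:1](C)(O)[OH:5].C[N:6]=[O:3]`

The ring of six atoms in which the bonds change runs from C2 to C1, on to O5, H5, O3 and N6, and back to C2, and the reaction it belongs to is `C[CH2:2][C:1](C)(O)[OH:5].C[N:6]=[O:3]>>C[C:1](O)=[O:5].C[N:6]([OH:3])[CH2:2]C`. On the left stands `C[CH2:2][C:1](C)(O)[OH:5]`: C1 carries a methyl group, a hydroxyl group, the oxygen O5 with its hydrogen H5, and an ethyl group joined through its methylene carbon C2. Beside it stands `C[N:6]=[O:3]`, in which N6 carries a methyl group and a double bond to O3. On the right, `C[C:1](O)=[O:5]` has a double bond between C1 and O5, and a hydroxyl group stays on C1. In `C[N:6]([OH:3])[CH2:2]C`, N6 holds the ethyl group, the methyl group and O3 with the former H5.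

Going round the ring, the drawings give every change. Two bonds form, C2-N6 and O3-H5. Two bonds break, C2-C1 and H5-O5. C1-O5 rises to a double bond, and N6-O3 drops to a single bond. The methylene carbon C2 thus passes from C1 to N6, and the hydrogen H5 passes from O5 to O3. What the drawings leave open is where the transition state lies, how high the barrier is, and how the four bonds that form or break share out their changes along the path.

From here on the account needs numbers. What follows is electronic energy at B3LYP-D3(BJ)/def2-SVP in the gas phase wherever nothing else is named, with each barrier counted from the complex of the two partners. Further, by bond order is meant the Wiberg bond order in the IAO basis, by charge the IAO charge.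

How do the four bonds stand near the reactant end of the path? The atoms to look at are the pairs C2 and N6, O3 and H5, C2 and C1, H5 and O5. At 1% of the stretch of the path in which the bonds change the electronic energy at B3LYP-D3(BJ)/def2-SVP in the gas phase is 15.1 kcal/mol above the complex of the two partners, with C2-N6 at 2.80 Å (bond order 0.01), O3-H5 at 1.71 Å (0.09), C2-C1 at 1.56 Å (0.96), H5-O5 at 0.97 Å (0.79).

Where along the path does the transition state lie? The transition state comes at 62% of the stretch of the path in which the bonds change, and judged by how far the bond changes have come, the transition state is central.

How high is the barrier? The climb to the transition state comes out as a barrier in electronic energy above the complex of the two partners at B3LYP-D3(BJ)/def2-SVP in the gas phase that comes to 60.2 kcal/mol. Right beside it comes a barrier in electronic energy above the complex of the two partners at ωB97M-V/def2-TZVP//B3LYP-D3(BJ)/def2-SVP in the gas phase that comes to 72.6 kcal/mol.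

Do the bonds change together or one after the other? Take the two bonds at the methylene carbon C2: C2-C1 is half changed at 59% of the stretch of the path in which the bonds change, and C2-N6 is half changed at 66% of that stretch. Now take the two bonds to the hydrogen H5: O3-H5 is half changed at 64% of that stretch, and H5-O5 is half changed at 64% of that stretch. For the path as a whole, along the path the bonds change in one stage.

Which of the two bonds at C2 has come further by the time the transition state is reached? C2-C1 is further along than C2-N6 at the transition state.

What remains is a look at the same four pairs of atoms at the point where the stretch of change runs out, with C2 now on the side of N6 and H5 on the side of O3. At 100% of the stretch of the path in which the bonds change the electronic energy at B3LYP-D3(BJ)/def2-SVP in the gas phase is 9.3 kcal/mol above the complex of the two partners, with C2-N6 at 1.74 Å (bond order 0.89), O3-H5 at 0.98 Å (0.76), C2-C1 at 2.69 Å (0.02), H5-O5 at 1.61 Å (0.11). The point at 100% of that stretch is not the path's end: its energy stands 44.4 kcal/mol above the minimum at the product end of the path. The path as a whole comes with a reaction energy of -35.1 kcal/mol in electronic energy between the minima at the two ends of the path at B3LYP-D3(BJ)/def2-SVP in the gas phase.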